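Student: How does acetonitrile add to this ketenimine, and where along the way do the bonds change?

Start with what is drawn. One molecule is `C[C:7]#[N:3]`: a methyl group on C7, and C7 joined to N3 by a triple bond. The other is `C[C:8](=[C:5]=N)[CH3:9]`. Here C5 is the middle carbon of a cumulated unit, with a nitrogen bearing a hydrogen on one side and C8 on the other. C8 carries two methyl groups, and one of them is C9, which holds H9. The product is `[H]/N=[C:5](\[C:7](C)=[N:3]/[H])[C:8](C)=[CH2:9]`. Comparing the two sides tells you what must happen. C5-C7 forms, H9-N3 forms, and C9-H9 breaks. In the drawing C8-C5 drops to a single bond, C9-C8 rises to a double bond, and the triple bond of the nitrile ends as a double bond. The reacting atoms C5, C7, N3, H9, C9 and C8 make up a ring of six atoms at the transition state.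

Now to what one would expect from the structures alone. The forecaster reasoned that the nitrile should be a reluctant partner, with a strong triple bond and a nitrogen that would take up a carbon-bound hydrogen only unwillingly. It thought that the carbon at C5 should attack well, but that the methyl hydrogen would have nothing beyond its allylic position to help it leave. From this the forecaster expected a demanding climb. The forecaster pictured the carbon-carbon bond running ahead, with the hydrogen expected to move only past the top, so that the path should fall into two stages around a single saddle point. Within the transfer itself it reasoned that C9-H9 should stretch before H9-N3 is made, since the nitrogen was thought to be a weak acceptor. The saddle point was expected midway between the two ends.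

Two conventions before any number: unless something else is named, an energy here is an electronic energy at B3LYP-D3(BJ)/def2-SVP in the gas phase, and a barrier is counted from the complex of the two partners; and bond orders are Wiberg bond orders in the IAO basis and charges are IAO charges.

Look at the reactant end of the path, where the question is how the six atoms stand: at 2% of the stretch of the path in which the bonds change the electronic energy at B3LYP-D3(BJ)/def2-SVP in the gas phase is 16.0 kcal/mol above the complex of the two partners, with C5-C7 at 2.53 Å (bond order 0.05), H9-N3 at 1.94 Å (0.05), C9-H9 at 1.10 Å (0.89).

What is the height of the top? The path passes over a 36.0 kcal/mol barrier in electronic energy above the complex of the two partners at B3LYP-D3(BJ)/def2-SVP in the gas phase. Beside it, on the same geometries, stands a 44.1 kcal/mol barrier in electronic energy above the complex of the two partners at ωB97M-V/def2-TZVP//B3LYP-D3(BJ)/def2-SVP in the gas phase. On the height, the blind forecast of 32.0 kcal/mol for the barrier in electronic energy above the complex of the two partners at B3LYP-D3(BJ)/def2-SVP in the gas phase came out 4.0 kcal/mol too low.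

Where does the top lie? The blind forecast that the transition state would be central holds: judged by how far the bond changes have come, the transition state is central.

Next comes the question of sequence for the carbon-carbon bond and the bond that gives up the hydrogen: along the path C5-C7 and C9-H9 change together. As to the form of the path, the blind forecast that the path would run in two stages does not hold: the path has a single stage. For the two bonds to H9, the forecast that C9-H9 would change before H9-N3 along the path stays open: the calculation does not settle it.

Last, go to the product end and look at the same three bonds once more: at 99% of the stretch of the path in which the bonds change the electronic energy at B3LYP-D3(BJ)/def2-SVP in the gas phase is 1.4 kcal/mol above the complex of the two partners, with C5-C7 at 1.59 Å (bond order 0.92), H9-N3 at 1.02 Å (0.86), C9-H9 at 1.95 Å (0.04).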